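On the left stands the nitrile sulfide `O=C(C(F)(F)F)[C:5]#[N+:9][S-:6]`. Its carbon C5 carries a carbonyl group, and that carbonyl carbon in turn bears a trifluoromethyl group. C5 is triply bonded to N9, which has a formal positive charge. N9 bears S6, an end atom with a formal negative charge and no other substituent. The partner `C1CC[C:8](=[O:2])C1` is cyclopentanone, a five-membered carbon ring with a ketone in it. The ketone carbon C8 is double-bonded to O2, and its other two bonds go to ring methylene groups. On the right stands the product `O=C(C(F)(F)F)[C:5]1=[N:9][S:6][C:8]2(CCCC2)[O:2]1`.

As drawn, from left to right, this step is a 1,3-dipolar cycloaddition of a nitrile sulfide to a carbonyl group.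

Two bonds are new on the product side. C5-O2 forms, joining the ketone oxygen to the nitrile carbon. S6-C8 forms, joining the end sulfur to the ketone carbon. O2-C8 drops to a single bond, and O2 now links C8 and C5. C5-N9 is a triple bond on the left and a double bond in the product. Nothing is broken outright as drawn: each of these two atom pairs stays joined. The plus on N9 and the minus on S6 are gone, and the product is drawn with no formal charges. The product holds two five-membered rings that share one carbon atom. C8 is that shared atom, and it bears O2, S6 and the two methylene carbons of the cyclopentanone ring. The new ring runs from C5 through N9, S6 and C8 to O2, and O2 closes it back onto C5.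

All energies are electronic energies in the gas phase; a reaction energy is the difference between the separate, relaxed molecules of the two sides; only the level of the energy changes: the geometries are those of B3LYP-D3(BJ)/def2-SVP. For this step the calculation gives a reaction energy of -31.4 kcal/mol at B3LYP-D3(BJ)/def2-SVP and of -28.5 kcal/mol at B3LYP-D3(BJ)/def2-TZVP: a shift of +2.9 kcal/mol. Over 63 counted steps of this class, shifts run from +2.2 kcal/mol to +3.5 kcal/mol in eight cases of ten, with a median of +2.9 kcal/mol; this step is among those counted and lies inside that span. With a further step of this class in hand, its reaction energy at B3LYP-D3(BJ)/def2-SVP plus 2.9 kcal/mol stands for the one at B3LYP-D3(BJ)/def2-TZVP, usually to within 0.7 kcal/mol, as far as that span reaches from the median; the margin is on the shift between the two levels alone, not on how accurate either level is. Worked on this step, -31.4 kcal/mol plus 2.9 kcal/mol makes -28.5 kcal/mol: the value at B3LYP-D3(BJ)/def2-TZVP, to the tenth.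

How often such an estimate holds was counted on some computed cases of the class; for further cases it may hold less often.

For steps of this kind the more reliable ωB97M-V/def2-TZVP puts the reaction energy about 11 kcal/mol lower than B3LYP-D3(BJ)/def2-TZVP does, which would make it about -40 kcal/mol for this step.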